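Start with what the forecaster could see, and what it could not. You have the same view now: the reaction as drawn, `C/[CH:10]=[CH:1]/Cl.N#Cc1cccc([C:5](=[O:4])[O:2][OH:9])c1>>C[C@@H:10]1[C@@H:1](Cl)[O:9]1.N#Cc1cccc([C:5]([OH:4])=[O:2])c1`, the bonds that change, and the level and medium that were asked for. No energy, no length and no bond order from the calculation stood in front of it. As drawn, from left to right, this step is an epoxidation of an alkene by a peracid (the Prilezhaev reaction). Partner A is `C/[CH:10]=[CH:1]/Cl`, which bears C1 and C10, and partner B is `N#Cc1cccc([C:5](=[O:4])[O:2][OH:9])c1`, which bears O2, O4, C5, H9 and O9.

What can you read off the drawing? Partner A has a chlorine on C1 and a methyl group on C10, with a double bond between those two carbons. Partner B has a cyano group on its ring. O9 must bond to both C1 and C10, and O9-O2 breaks. H9 leaves O9 and bonds to O4, so O9-H9 breaks and H9-O4 forms. On the other side of partner B, O2-C5 rises to a double bond and C5-O4 drops to a single bond, while in partner A, C1-C10 drops to a single bond.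

How high should the climb be? The forecaster reasoned that the chlorine would make partner A a poor nucleophile. It thought the methyl group on C10 would donate only modestly. The forecaster argued that the cyano group should make O9 more electrophilic and should bring the barrier down somewhat. The forecaster concluded that these effects should be balanced in a single estimate of the barrier.

And the bonds at the saddle point? The forecaster reasoned that O9-H9 should stretch only slightly because H9 would still sit largely with O9. It reasoned that O9-O2 should stretch further as the key breaking event. The forecaster argued that a poor nucleophile would shift the transition state later and lengthen O9-O2 again. The forecaster concluded that the transition state would be central since O9-O2 would be only partly broken and the ring bonds only partly formed.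

Turn now to the calculation, where the level is ωB97M-V/def2-TZVP//B3LYP-D3(BJ)/def2-SVP in the gas phase, the energies are given in enthalpy and a barrier is counted from the complex of the two partners, unless something else is named. Begin with the step as a whole, which carries a reaction energy of -58.1 kcal/mol at ωB97M-V/def2-TZVP//B3LYP-D3(BJ)/def2-SVP in the gas phase, in enthalpy, between the minima at the two ends of the path. Look next at the frontier orbitals of the partners, where the gap from the HOMO of partner B to the LUMO of partner A at B3LYP-D3(BJ)/def2-SVP, 8.0 eV, is larger than the gap from the HOMO of partner A to the LUMO of partner B at B3LYP-D3(BJ)/def2-SVP, 4.2 eV. What does it cost to bend the partners into the shape of the saddle point, and what comes back from their contact? The electronic distortion energy of partner B at B3LYP-D3(BJ)/def2-SVP in the gas phase, 27.2 kcal/mol, is larger than that of partner A, 2.4 kcal/mol. Their contact brings an electronic interaction energy of -18.1 kcal/mol between the two distorted partners at the transition state at B3LYP-D3(BJ)/def2-SVP in the gas phase. And how high is the climb from the complex? One set of structures, the saddle point and the minima on both sides as optimised at B3LYP-D3(BJ)/def2-SVP, gives a barrier in enthalpy above the complex of the two partners in the gas phase of 15.8 kcal/mol at B3LYP-D3(BJ)/def2-SVP, 15.4 kcal/mol at B3LYP-D3(BJ)/def2-TZVP, 29.0 kcal/mol at M06-2X/6-31G(d), 25.1 kcal/mol at ωB97X-D/def2-SVP and 25.4 kcal/mol at ωB97M-V/def2-TZVP. The blind forecast of 17.0 kcal/mol for the barrier in enthalpy above the complex of the two partners at ωB97M-V/def2-TZVP//B3LYP-D3(BJ)/def2-SVP in the gas phase proved 8.4 kcal/mol too low.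

Now stand at the saddle point and go bond by bond. Take O9-H9: the path opens with an O9-H9 distance of 0.99 Å at the reactant end of the path and reaches an O9-H9 distance of 1.01 Å at the transition state. The forecast of 1.05 Å for O9-H9 proved 0.04 Å too long, which counts as a hit. Over at O9-O2, the optimised structures give an O9-O2 distance of 1.42 Å at the reactant end of the path and an O9-O2 distance of 1.84 Å at the transition state. The forecast of 1.85 Å for O9-O2 proved 0.01 Å too long, which counts as a hit. What about the contacts that are forming? C10-O9 at the transition state, 1.97 Å, is shorter than C1-O9, 2.19 Å. H9-O4 at the transition state, 1.64 Å, is longer than O9-H9, 1.01 Å. The closed ring has a C10-O9 distance of 1.46 Å at the product end of the path and a C1-O9 distance of 1.40 Å.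

How has the charge moved, and how far has each bond come? For these questions, charges are IAO charges and bond orders are Wiberg bond orders in the IAO basis, at B3LYP-D3(BJ)/def2-SVP. Partner A has given up 0.35 e of charge at the transition state, and partner B has taken up 0.35 e of charge at the transition state. At O2 the calculation sets O2 with a charge of -0.16 e at the reactant end of the path beside O2 with a charge of -0.35 e at the transition state. What does the path look like? Along the path the bonds change in one stage, and along the path H9-O4 and O9-H9 change together. Bond by bond, O9-O2 has made 48% of its change in bond order at the transition state, and C10-O9 has made 39% of its change in bond order. For the other ring bond, C1-O9 has made 26% of its change in bond order. On the move of the hydrogen, H9-O4 has made 13% of its change in bond order, and O9-H9 has made 10% of its change in bond order. The several forming and breaking bonds have made 27% of their change in bond order on average. The blind forecast that the transition state would be central does not hold: the transition state is early.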